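How high is the barrier for `C=[N:8][CH:2]=C.N/[N:9]=[CH:4]/N>>C=[N:8][CH:4](N)[N:9](N)[CH:2]=C`, and what does its transition state look like?

The forecaster thought of a four-centre insertion when it saw these structures: the double bond between C4 and N9 would push into the single bond between N8 and C2. To keep the names straight, partner A is `N/[CH:4]=[N:9]/N`, which bears C4 and N9, and partner B is `C=[CH:2][N:8]=C`, which bears C2 and N8.

Let us read the drawings together, as you would at your desk. C4 and N9 each carry an amino group. N8 has a double bond to a methylene carbon, and C2 has a double bond to another. In the product C4 is joined to N8, and N9 is joined to C2. So C4-N8 and N9-C2 are the new bonds, C2-N8 breaks, and C4-N9 drops to a single bond. At the transition state the reacting atoms form a ring of four atoms.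

From there the forecaster reasoned that such a four-centre process was costly by nature. Four electrons would have to reorganise through a small cyclic array with poor orbital overlap. The groups around the reacting atoms should temper that cost without removing it, and that cost should show up in the barrier above the complex. The forecaster judged that N8 was the natural nucleophilic end and C4 the electrophilic carbon, so C4-N8 should form ahead of the other new bond. N9 was thought to be a weaker nucleophile and C2 a poor electrophile, so N9-C2 should lag and C2-N8 should remain substantially intact at the saddle. C4-N8 should then be the shorter of the two forming bonds. With C4-N8 largely formed and N9-C2 partly formed, the transition state should stand midway along the path, and the forecaster concluded that it would be central.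

Now let us turn to the calculation, one item at a time. In the calculation the path runs in one stage.

Take C4-N8, the new bond at the carbon of partner A. The calculation sets a C4-N8 distance of 1.46 Å at the product end of the path beside a C4-N8 distance of 1.53 Å at the transition state. The forecast of 1.80 Å for C4-N8 is 0.27 Å longer than the calculated value.

Next comes N9-C2, the other new bond. Here the optimised structures have an N9-C2 distance of 1.38 Å at the product end of the path and an N9-C2 distance of 1.74 Å at the transition state. The forecast of 2.10 Å for N9-C2 is 0.36 Å longer than the calculated value.

C2-N8 is the bond that breaks. Along the path we meet a C2-N8 distance of 1.40 Å at the reactant end of the path and then a C2-N8 distance of 1.58 Å at the transition state. C2-N8 at the transition state, 1.58 Å, is shorter than N9-C2, 1.74 Å.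

So how high is the climb to this arrangement? The level is ωB97M-V/def2-TZVP//B3LYP-D3(BJ)/def2-SVP in the gas phase and the energies are given in electronic energy, unless something else is named; a barrier is counted from the complex of the two partners. One figure to begin with is a barrier in electronic energy above the separated molecules at B3LYP-D3(BJ)/def2-SVP in the gas phase that comes to 51.6 kcal/mol. The height you asked about is a barrier in electronic energy above the complex of the two partners at ωB97M-V/def2-TZVP//B3LYP-D3(BJ)/def2-SVP in the gas phase that comes to 56.3 kcal/mol. The blind forecast of 45.0 kcal/mol for the barrier in electronic energy above the complex of the two partners at ωB97M-V/def2-TZVP//B3LYP-D3(BJ)/def2-SVP in the gas phase lies 11.3 kcal/mol under the calculated value.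

What does it cost to bend the two molecules into shape? The electronic distortion energy of partner A at B3LYP-D3(BJ)/def2-SVP in the gas phase, 33.0 kcal/mol, is smaller than that of partner B, 34.2 kcal/mol. Next to those two costs stands an electronic interaction energy of -15.5 kcal/mol between the two distorted partners at the transition state at B3LYP-D3(BJ)/def2-SVP in the gas phase. On the orbital side, the gap from the HOMO of partner B to the LUMO of partner A at B3LYP-D3(BJ)/def2-SVP, 7.5 eV, is larger than the gap from the HOMO of partner A to the LUMO of partner B at B3LYP-D3(BJ)/def2-SVP, 4.2 eV. For the whole step the calculation reports a -8.1 kcal/mol reaction energy in electronic energy between the minima at the two ends of the path at ωB97M-V/def2-TZVP//B3LYP-D3(BJ)/def2-SVP in the gas phase.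

That leaves your second question, the look of the transition state, and for it we need one convention: the charges are IAO charges and the bond orders are of Wiberg's kind, in the IAO basis, at B3LYP-D3(BJ)/def2-SVP. Among the atoms, the calculation has N8 with a charge of -0.23 e at the reactant end of the path and then N8 with a charge of -0.07 e at the transition state. Its new partner shows C4 with a charge of 0.09 e at the reactant end of the path and then C4 with a charge of 0.20 e at the transition state.

Now the bonds themselves. The saddle point shows a C4-N8 bond order of 0.82, an N9-C2 bond order of 0.62 and a C2-N8 bond order of 0.77. The fourth bond in the ring is C4-N9, drawn double in partner A and single in the product. For it we find a C4-N9 bond order of 1.02 at the transition state.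

How far has each bond come? C4-N8 has made 85% of its change in bond order, and N9-C2 has made 54% of its change in bond order. C2-N8 has made 30% of its change in bond order. Along the path C4-N8 changes before C2-N8. On average the three forming and breaking bonds stand at 56% of their change in bond order at the transition state. The blind forecast that the transition state would be central holds: the transition state is central.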